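Two new bonds have to be made in `CC[C:7]#[N+:5][O-:1].COC[C:2]#[N:4]>>CC[c:7]1[n:5][o:1][c:2](COC)[n:4]1`: C7-N4 and O1-C2. No bond is drawn as breaking outright. C7 carries the ethyl group and is triply bonded to N5, which bears a positive formal charge and holds O1 with its negative one. In the partner, C2 carries the methoxymethyl group and is triply bonded to N4. The product joins these atoms in a ring of five, running C7, N5, O1, C2, N4, and C7-N5 and N4-C2, both drawn triple in the reactants, become bonds of that ring.

As drawn, from left to right, this step is a 1,3-dipolar cycloaddition of a nitrile oxide to a cyano group.

How high is the barrier of this step? From which starting point is that height counted, and how does the figure move when the method or the medium is changed?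

The setting, unless another is named: electronic energy, ωB97M-V/def2-TZVP//B3LYP-D3(BJ)/def2-SVP, the gas phase, with a barrier measured from the separated molecules. For the saddle point, where the five reacting atoms form a ring, the calculation gives an 11.0 kcal/mol barrier at ωB97M-V/def2-TZVP//B3LYP-D3(BJ)/def2-SVP in the gas phase, in electronic energy, above the separated molecules.

That figure starts from the two molecules apart. The partners also meet in a complex at the reactant end of the path, a minimum that serves as a starting point of its own. The same saddle point then carries an 18.5 kcal/mol barrier at ωB97M-V/def2-TZVP//B3LYP-D3(BJ)/def2-SVP in the gas phase, in electronic energy, above the complex of the two partners. The distance between the two zeros can also be stated for the method of the geometries. Counted from the complex of the two partners the barrier in electronic energy at B3LYP-D3(BJ)/def2-SVP in the gas phase is 9.2 kcal/mol higher than counted from the separated molecules. Keep basis-set superposition in mind: with a double-zeta basis, partners that sit close use each other's basis functions, so the complex and the saddle point both come out a few kcal/mol too low relative to the separated molecules.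

The next question concerns the method, and here the structures stay untouched. With the saddle point and the minima on both sides kept as optimised at B3LYP-D3(BJ)/def2-SVP, the barrier in electronic energy above the separated molecules in the gas phase comes to 8.0 kcal/mol at B3LYP-D3(BJ)/def2-SVP, 6.7 kcal/mol at B3LYP-D3(BJ)/6-31G(d), 8.0 kcal/mol at PBE0-D3(BJ)/def2-SVP and 11.0 kcal/mol at ωB97M-V/def2-TZVP. Two of these values can also be read as shifts against the method of the geometries. With B3LYP-D3(BJ)/def2-SVP as the reference, B3LYP-D3(BJ)/6-31G(d)//B3LYP-D3(BJ)/def2-SVP gives a barrier, counted from the separated molecules, that is 1.3 kcal/mol lower, in electronic energy in the gas phase. For the other functional, from B3LYP-D3(BJ)/def2-SVP to PBE0-D3(BJ)/def2-SVP//B3LYP-D3(BJ)/def2-SVP the barrier, counted from the separated molecules, moves by 0.0 kcal/mol: the two values count as about the same; both barriers are in electronic energy in the gas phase.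

The last comparison concerns the medium, with two solvents, each under two continuum models. For the first solvent, at B3LYP-D3(BJ)/def2-SVP, in electronic energy, a conductor-like polarizable continuum model of acetonitrile in place of the gas phase raises the barrier, counted from the separated molecules, by 4.4 kcal/mol; at B3LYP-D3(BJ)/def2-SVP, in electronic energy, the SMD (solvation model based on density) continuum model of acetonitrile in place of the gas phase raises the barrier, counted from the separated molecules, by 4.0 kcal/mol. For the second solvent, at B3LYP-D3(BJ)/def2-SVP, in electronic energy, a conductor-like polarizable continuum model of toluene in place of the gas phase raises the barrier, counted from the separated molecules, by 2.3 kcal/mol; at B3LYP-D3(BJ)/def2-SVP, in electronic energy, the SMD (solvation model based on density) continuum model of toluene in place of the gas phase raises the barrier, counted from the separated molecules, by 2.2 kcal/mol.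

What remains is where the step leads, the ring of the product. The step ends with a -51.7 kcal/mol reaction energy at ωB97M-V/def2-TZVP//B3LYP-D3(BJ)/def2-SVP in the gas phase, in electronic energy, between the minima at the two ends of the path. The path also shows a -46.7 kcal/mol reaction energy at B3LYP-D3(BJ)/def2-SVP in the gas phase, in electronic energy, between the minima at the two ends of the path.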